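`C[C:8](C)([S@@+:4](c1ccco1)[CH2-:1])[CH3:9]>>c1coc([S:4][CH3:1])c1.C[C:8](C)=[CH2:9]`

`C[C:8](C)([S@@+:4](c1ccc(C#N)cc1)[CH2-:1])[CH3:9]>>N#Cc1ccc([S:4][CH3:1])cc1.C[C:8](C)=[CH2:9]`

One class holds both reactions shown: taken from left to right as drawn, either one is an alpha',beta elimination of a free sulfonium ylide over five centres, the ylide carbon taking the beta hydrogen, giving an alkene and a sulfide.

Both reactions start from the same working end: a sulfonium sulfur, S4, that carries a negatively charged methylene carbon, C1, and a tert-butyl group, joined through its central carbon C8. C9 is one of the three methyl carbons of that tert-butyl group, and H9 is one of the hydrogens on C9. Each left-hand side is a single molecule. Each right-hand side is two: a sulfide and the alkene, and that alkene is the same compound in both members. On the right-hand side there is a new H9-C1 bond, so C1 is now a plain methyl group on sulfur. The H9-C9 bond and the C8-S4 bond are gone, and C9-C8 rises to a double bond. The formal charges on S4 and C1 are gone as well.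

The one group that changes from member to member sits directly on S4. In the 2-furyl member it is a five-membered furan ring, bonded to S4 through the ring carbon next to the ring oxygen. In the 4-cyanophenyl member it is a benzene ring, bonded to S4 through one ring carbon, with the cyano group para to S4. On the left-hand side this group shares S4 with C1 and C8; on the right-hand side, with C1 alone. The cyano group lies further off, across the ring.

The four reaction energies are electronic energies, computed at B3LYP-D3(BJ)/def2-SVP; the same structures, those optimised in the gas phase, are used in both media; both reaction energies are defined alike: the difference between the separate, relaxed molecules of the two sides, with the left-hand side subtracted; two reaction energies within 1.0 kcal/mol of each other are too close to call; otherwise the more negative one is named as the lower.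

The reaction energies in the gas phase are -32.8 kcal/mol (the 2-furyl member) and -34.2 kcal/mol (the 4-cyanophenyl member); the two differ by 1.4 kcal/mol, with the 4-cyanophenyl member the lower.

In a conductor-like polarizable continuum model of toluene the 2-furyl member shows a reaction energy of -33.4 kcal/mol, the 4-cyanophenyl member one of -34.7 kcal/mol, so that the 4-cyanophenyl member lies 1.3 kcal/mol lower.

On paper, the 4-cyanophenyl member's reaction forwards and the 2-furyl member's backwards add up to an exchange, whose energy is the 4-cyanophenyl member's reaction energy less the 2-furyl member's.

The 2-furyl member's reaction energy shifts by -0.6 kcal/mol between the gas phase and the conductor-like model of toluene; the 4-cyanophenyl member's shifts by -0.5 kcal/mol; with its sign, the difference is -1.4 kcal/mol before and -1.3 kcal/mol after the change, 0.1 kcal/mol apart.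

The count for this class covers 45 pairs built from 38 reactions: one reaction energy shifts by 0.5 kcal/mol and a pair's difference by 0.2 kcal/mol (median sizes); in eight pairs out of ten the difference changes by 0.5 kcal/mol at most; 33 pairs can be ranked in the gas phase, and in the conductor-like model of toluene the ranking is unchanged in 32, reversed in none and lost, as too close, in 1; this pair was itself counted for the class.

On a further pair from this class, the difference in the conductor-like model of toluene can be put equal to the one in the gas phase, a rule that is off by 0.5 kcal/mol or less eight times out of ten; the ranking is kept in 32 of 33 ranked pairs; one reaction energy alone shifts by 0.5 kcal/mol in the median, at least double the 0.2 kcal/mol of a difference; the counts compare one setting with the other and give no verdict on the continuum model.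

Held against that rule, this pair's difference changes by 0.1 kcal/mol, within the rule's 0.5 kcal/mol; and the 4-cyanophenyl member keeps the lower reaction energy from the gas phase to the conductor-like model of toluene.

How often such an estimate holds was counted on some computed cases of the class; for further cases it may hold less often.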